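`C[C:1](/[N:7]=[N:5]\[H])=[C:6](N)N`

Take the ring of reacting atoms at the saddle point of today's step: five atoms, C6, C1, N7, N5 and H5. Here is the reaction as drawn: `C[C:1](/[N:7]=[N:5]\[H])=[C:6](N)N>>C[C:1](=[N+:7]=[N-:5])[CH:6](N)N`.

What has to change? H5 leaves N5 and lands on C6, so the N5-H5 bond breaks and the C6-H5 bond forms. C6-C1 drops to a single bond, and C1-N7 rises to a double bond. In the product as drawn, N7 carries a positive formal charge and N5 a negative one, while C6 holds its two amino groups and the new hydrogen. C1 keeps its methyl group on both sides.

Where do the geometries come from? The saddle point and the minima on both sides were optimised at B3LYP-D3(BJ)/def2-SVP, and every other level you meet today is a single point on those geometries. Keep that in mind: from here on the structures stay fixed, and only the level changes. How high is this barrier, and how far does the number differ from level to level?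

Barriers are counted from the minimum at the reactant end of the path; unless something else is named they are given in electronic energy, in the gas phase, at B3LYP-D3(BJ)/def2-SVP.

What does the dispersion term do here? At B3LYP-D3(BJ)/def2-SVP, in electronic energy, the D3(BJ) dispersion term moves the barrier, counted from the minimum at the reactant end of the path, by 0.1 kcal/mol, which counts as about the same. Now take the other two levels. Next in line, in electronic energy in the gas phase, the change from B3LYP-D3(BJ)/def2-SVP to M06-2X/def2-TZVP//B3LYP-D3(BJ)/def2-SVP raises the barrier, counted from the minimum at the reactant end of the path, by 6.8 kcal/mol. And the last level on your list? Here, in electronic energy in the gas phase, the change from B3LYP-D3(BJ)/def2-SVP to ωB97M-V/def2-TZVP//B3LYP-D3(BJ)/def2-SVP raises the barrier, counted from the minimum at the reactant end of the path, by 4.8 kcal/mol.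

Where do the barriers themselves stand? With the saddle point and the minima on both sides kept as optimised at B3LYP-D3(BJ)/def2-SVP, the barrier in electronic energy above the minimum at the reactant end of the path in the gas phase comes to 39.5 kcal/mol at B3LYP-D3(BJ)/def2-SVP, 39.4 kcal/mol at B3LYP/def2-SVP, 46.3 kcal/mol at M06-2X/def2-TZVP and 44.3 kcal/mol at ωB97M-V/def2-TZVP.

Now the reaction energies, in the same order of levels. You start with a reaction energy in electronic energy between the minima at the two ends of the path at B3LYP-D3(BJ)/def2-SVP in the gas phase that comes to -1.6 kcal/mol. Next stands a reaction energy in electronic energy between the minima at the two ends of the path at B3LYP/def2-SVP//B3LYP-D3(BJ)/def2-SVP in the gas phase that comes to -2.1 kcal/mol. Then comes a reaction energy in electronic energy between the minima at the two ends of the path at M06-2X/def2-TZVP//B3LYP-D3(BJ)/def2-SVP in the gas phase that comes to -2.5 kcal/mol, and the list closes with a reaction energy in electronic energy between the minima at the two ends of the path at ωB97M-V/def2-TZVP//B3LYP-D3(BJ)/def2-SVP in the gas phase that comes to -1.1 kcal/mol.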